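Starting from what sits on the reacting atoms in `[H]/N=[C:2](/N)[C:9](C)(C)[C-:8]=[NH2+:1]>>[H]/N=[C:2](/N)[C:8]([NH2:1])=[C:9](C)C`: C2 is the carbon of an amidine group, carrying an imine nitrogen with one hydrogen and an amino nitrogen, and its third neighbour is C9. C9 is quaternary and bears two methyl groups besides C2 and C8. The steps of one class all share one pattern of changing bonds between the same elements; in this step a carbon-carbon bond forms, a carbon-carbon bond breaks, a carbon-carbon single bond becomes a double bond and a carbon-nitrogen double bond becomes a single bond; the members are steps that start from one molecule, taken from a public data set and computed anew. The class takes in which changing bonds share an atom and leaves out all else in a structure; in size the members go up to 10 non-hydrogen atoms.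

The reactant is a single open-chain molecule, neutral overall. C8 has just two neighbours, C9 and N1, and carries no hydrogen. As drawn, C8 holds a formal negative charge and N1, with its two hydrogens, a formal positive charge, and the two atoms share a double bond. In the step, the amidine carbon C2 changes partner: the C8-C2 bond forms and the C2-C9 bond breaks. The C8-N1 bond drops to a single bond, and C8-C9 rises to a double bond. At the saddle point, C2, C8 and C9 form a three-membered ring, and N1 lies outside it. New in the product `[H]/N=[C:2](/N)[C:8]([NH2:1])=[C:9](C)C` is the alkene between C8 and C9, and the formal charges are gone: C8 now bears the amidine group and the amino group of N1, and C9 bears the two methyl groups.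

Geometries from B3LYP-D3(BJ)/def2-SVP; on them electronic energies in the gas phase, barriers from the minimum at the reactant end of the path. Between M06-2X/def2-TZVP and ωB97M-V/def2-TZVP this step's barrier moves by +1.5 kcal/mol: from 31.9 kcal/mol to 33.4 kcal/mol. That move has a median of +2.1 kcal/mol in its class (137 steps computed alike) and runs from +1.2 kcal/mol to +2.8 kcal/mol in eight of ten: this step lies inside that span. Take the barrier at M06-2X/def2-TZVP of a next step computed alike and add the median of its class; the barrier at ωB97M-V/def2-TZVP should lie within 0.9 kcal/mol of that: the sum lay that near in eight of ten or more of the steps counted. This step's own barriers, 31.9 kcal/mol at M06-2X/def2-TZVP and 33.4 kcal/mol at ωB97M-V/def2-TZVP, differ by 1.5 kcal/mol; the sum with the median, 34.0 kcal/mol, is 0.6 kcal/mol off, within the allowance. The 137 steps counted include this step.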